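The question: in the step `[CH3:9][OH:4].COC(=O)c1ccc([C:5](C(F)F)=[O:6])cc1>>[CH2:9]=[O:4].COC(=O)c1ccc([C@H:5](C(F)F)[OH:6])cc1`, which bonds change, and what barrier belongs to its saddle point?

H9-C5 forms and H4-O6 forms, while H9-C9 breaks and O4-H4 breaks. Two further bonds change their order: C9-O4 rises to a double bond, and C5-O6 drops to a single bond. All six changes belong to the same step.

The answer starts from the two drawn molecules. The alcohol `[CH3:9][OH:4]` has a carbon, C9, that bears three hydrogens, H9 among them, and the oxygen O4; O4 bears H4. The ketone `COC(=O)c1ccc([C:5](=[O:6])C(F)F)cc1` has a carbon, C5, joined to a benzene ring, to a difluoromethyl group and, by a double bond, to O6. That six-membered ring carries a methyl ester group at the position opposite C5. The ester group, the ring and the two fluorine atoms stay as drawn on both sides of the arrow.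

Now follow the two hydrogens. H9 leaves C9 and ends on C5. H4 leaves O4 and ends on O6. C9 is left with two hydrogens and a double bond to O4, and that structure is the aldehyde `[CH2:9]=[O:4]`. C5 ends with four single bonds, to the former H9, O6, the ring and the difluoromethyl group, and O6 now carries the former H4. That structure is the secondary alcohol `COC(=O)c1ccc([C@@H:5]([OH:6])C(F)F)cc1`, in which C5 is a stereocentre with its configuration written into the drawing. Read as a redox step, the alcohol is oxidised to the aldehyde and the ketone is reduced to the secondary alcohol. Every structure on both sides of the arrow is neutral, and two hydrogens pass from one molecule to the other.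

Each number in a solvent rests on single points at the gas-phase geometries, in electronic energy at B3LYP-D3(BJ)/def2-SVP, and is set against the gas phase; the barrier is counted from the complex of the two partners; up to 0.5 kcal/mol counts as about the same.

For this exchange of H9 and H4 the calculation gives a barrier of 32.4 kcal/mol in the gas phase.

Acetonitrile lowers the barrier by 1.0 kcal/mol in the conductor-like model and lowers it by 1.7 kcal/mol in SMD.

Toluene lowers the barrier by 0.5 kcal/mol in the conductor-like model and lowers it by 0.6 kcal/mol in SMD: the first counts as about the same as in the gas phase.

In the conductor-like model the barrier comes out about the same in acetonitrile and in toluene: 0.5 kcal/mol apart.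

By charge is meant the IAO charge.

The named atoms as drawn are H4, H9, O4, C5, O6 and C9, and at them H9-C5 forms, H4-O6 forms, H9-C9 breaks, O4-H4 breaks, C9-O4 rises to a double bond and C5-O6 drops to a single bond.

Signs aside, the named atoms bear 0.29 e less charge at the transition state than at the reactant end of the path.

Take 100 steps computed alike whose named atoms bear over 0.10 e less charge, signs aside, at the transition state: acetonitrile in the conductor-like model lowers the barrier in 31 of them, leaves it about the same in 35 and raises it in 34; this step is among the 31 with the lower barrier; in SMD acetonitrile lowers this step's barrier.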